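One bond has to be made in `C[C:3](=[O:7])[N-:5][N+:4]#[C:2]C(F)F>>C[c:3]1[o:7][c:2](C(F)F)[n:4][n:5]1`, C2-O7, while N5-C3, C2-N4 and C3-O7 stay in place and change their order. As drawn, from left to right, this step is a ring closure of an N-acyl nitrile imine to a 1,3,4-oxadiazole. The reactant is a single open chain, and it takes no partner. Reading from the left, a methyl group sits on the carbonyl carbon C3, which holds O7 by a double bond and N5 by a single bond. N5 carries the formal negative charge. Its neighbour N4 carries the formal positive charge and is joined to C2 by a triple bond. C2 bears the difluoromethyl group, a carbon with one hydrogen and two fluorines. The molecule is neutral overall, with its two formal charges on adjacent nitrogens. The two atoms that have to meet are O7 and C2, and they are linked through C3, N5 and N4, so a ring closes when they join. Nothing is broken outright, no hydrogen moves and no atom leaves, which makes reactant and product isomers. The methyl and difluoromethyl groups come through as drawn, and the nitrogen-nitrogen link stays in place. With the product written in localised bonds, C3-O7 drops to a single bond, N5-C3 rises to a double bond, and the triple bond C2-N4 becomes a double bond. What is new is a five-membered ring of C3, O7, C2, N4 and N5, uncharged, with O7 now bridging the carbon that bears the methyl group and the carbon that bears the difluoromethyl group. Electronic energies in the gas phase, barriers from the reactant at its lowest located minimum; both levels on geometries from B3LYP-D3(BJ)/def2-SVP. At B3LYP-D3(BJ)/def2-SVP this step's barrier is 7.5 kcal/mol, at ωB97M-V/def2-TZVP 5.1 kcal/mol: a move by -2.4 kcal/mol. Its class, 97 steps computed alike, has a median of -1.6 kcal/mol for that change, with eight of ten from -2.3 kcal/mol to -1.4 kcal/mol: this step lies under the lower end of that span. In eight of ten or more of these steps the class's median, added to the barrier at B3LYP-D3(BJ)/def2-SVP, gave the barrier at ωB97M-V/def2-TZVP to within 0.7 kcal/mol: on a next step of the class computed alike allow for that much. On this step itself 7.5 kcal/mol with the median added gives 5.9 kcal/mol, 0.8 kcal/mol from the 5.1 kcal/mol at ωB97M-V/def2-TZVP: outside that allowance; without the median added the miss is 2.4 kcal/mol; this step is one of the 97 steps counted.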